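`C[N+:2](=[CH2:8])[C-:4](C(F)(F)F)[C:3](C1OCCO1)=[O:9]`

A: Read the left side of the drawing. N2 carries a methyl group and a methylene end, C8, and bears the formal positive charge. C4 bears the formal negative charge, and on it sit a trifluoromethyl group and the carbonyl carbon C3. C3 in turn holds the carbonyl oxygen O9 and a five-membered ring with two oxygens. The whole step is `C[N+:2](=[CH2:8])[C-:4](C(F)(F)F)[C:3](C1OCCO1)=[O:9]>>C[N:2]1[CH2:8][O:9][C:3](C2OCCO2)=[C:4]1C(F)(F)F`.

B: So what changes between the two sides?

A: As drawn, from left to right, this step is a ring closure of an acyl azomethine ylide to a 4-oxazoline. C8-O9 forms and closes a five-membered ring through N2, C8, O9, C3 and C4. N2-C8 drops to a single bond, C3-O9 drops to a single bond, and C4-C3 rises to a double bond. The methyl group, the trifluoromethyl group and the ring with two oxygens stay as drawn.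

B: Where do the geometries come from?

A: The saddle point and the minima on both sides were optimised at B3LYP-D3(BJ)/def2-SVP in the gas phase. Every other level here is a single point on those geometries.

B: Two things are open, then. How high is the barrier on the way to the ring, and how far does the number differ from level to level?

A: What follows is electronic energy at B3LYP-D3(BJ)/def2-SVP in the gas phase, with each barrier counted from the reactant at its lowest located minimum, wherever nothing else is named. The climb from the open form to the saddle point comes out as a barrier of 3.9 kcal/mol above the reactant at its lowest located minimum, in electronic energy at B3LYP-D3(BJ)/def2-SVP in the gas phase.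

B: What do the single points give, one level after another?

A: The first of them gives a barrier of 3.1 kcal/mol above the reactant at its lowest located minimum, in electronic energy at B3LYP/6-31G(d)//B3LYP-D3(BJ)/def2-SVP in the gas phase. Next comes a barrier of 4.4 kcal/mol above the reactant at its lowest located minimum, in electronic energy at M06-2X/6-311+G(d,p)//B3LYP-D3(BJ)/def2-SVP in the gas phase. The last of the three returns a barrier of 2.0 kcal/mol above the reactant at its lowest located minimum, in electronic energy at ωB97X-D/6-311+G(d,p)//B3LYP-D3(BJ)/def2-SVP in the gas phase.

B: And the step as a whole, from the open form to the ring?

A: On the geometry's own level, the step carries a reaction energy of -9.5 kcal/mol between the reactant and the product, each at its lowest located minimum, in electronic energy at B3LYP-D3(BJ)/def2-SVP in the gas phase. The single points then give a reaction energy of -11.1 kcal/mol between the reactant and the product, each at its lowest located minimum, in electronic energy at B3LYP/6-31G(d)//B3LYP-D3(BJ)/def2-SVP in the gas phase. Behind it stands a reaction energy of -13.2 kcal/mol between the reactant and the product, each at its lowest located minimum, in electronic energy at M06-2X/6-311+G(d,p)//B3LYP-D3(BJ)/def2-SVP in the gas phase. The last single point returns a reaction energy of -13.7 kcal/mol between the reactant and the product, each at its lowest located minimum, in electronic energy at ωB97X-D/6-311+G(d,p)//B3LYP-D3(BJ)/def2-SVP in the gas phase.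

B: Now the barrier at each level against the geometry's own. What of B3LYP/6-31G(d)?

A: With B3LYP-D3(BJ)/def2-SVP as the reference, B3LYP/6-31G(d)//B3LYP-D3(BJ)/def2-SVP moves the barrier, counted from the reactant at its lowest located minimum, by no more than 0.8 kcal/mol, in electronic energy in the gas phase: the two values count as about the same.

B: And M06-2X/6-311+G(d,p)?

A: With B3LYP-D3(BJ)/def2-SVP as the reference, M06-2X/6-311+G(d,p)//B3LYP-D3(BJ)/def2-SVP moves the barrier, counted from the reactant at its lowest located minimum, by no more than 0.5 kcal/mol, in electronic energy in the gas phase: the two values count as about the same.

B: And ωB97X-D/6-311+G(d,p)?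

A: With B3LYP-D3(BJ)/def2-SVP as the reference, ωB97X-D/6-311+G(d,p)//B3LYP-D3(BJ)/def2-SVP gives a barrier, counted from the reactant at its lowest located minimum, that is 1.9 kcal/mol lower, in electronic energy in the gas phase.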